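Which bonds have to be made and broken in `COC(=O)CS(=O)(=O)[N:8]=[S@:3](C)[CH2:6][C:7](C)=[CH2:5]>>COC(=O)CS(=O)(=O)[N:8]([CH2:5][C:7](C)=[CH2:6])[S:3]C`? C5-N8 has to form, and C6-S3 has to break. As drawn, from left to right, this step is a [2,3] rearrangement of an allyl sulfilimine to an N-allyl sulfenamide.

Start with the reactant. What does S3 carry? You find three neighbours on it: a methyl group, the methylene carbon C6 and N8, with a double bond drawn to N8, and the drawing gives this sulfur a defined configuration. And N8? It has two neighbours, S3 and the sulfur of a sulfonyl group, and that sulfonyl group bears a methylene carbon with a methyl ester on it.

Now take the carbon chain on S3. C6 is a methylene group, C7 bears a methyl group, and C5 is a terminal methylene, joined to C7 by the drawn double bond. The carbon that has to bond to N8 is C5, the other end of this three-carbon chain from C6.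

Which other bonds change in the drawing? C5-C7 drops to a single bond, and C7-C6 rises to a double bond. The sulfur-nitrogen bond is drawn double on the left and single on the right.

What is new in the product? N8 now bears C5 as a third neighbour, S3 has two neighbours and carries no configuration mark, and C6 is the new terminal methylene on C7.

Electronic energies in the gas phase, barriers from the reactant at its lowest located minimum; both levels on geometries from B3LYP-D3(BJ)/def2-SVP. The barrier of this step: 8.8 kcal/mol at B3LYP-D3(BJ)/def2-SVP; 20.4 kcal/mol at ωB97M-V/def2-TZVP; the move, +11.6 kcal/mol. The median move among 70 steps of its class computed alike is +10.6 kcal/mol; the middle eight tenths reach from +9.0 kcal/mol to +12.0 kcal/mol: this step lies inside that span. The barrier at B3LYP-D3(BJ)/def2-SVP with the class's median added came within 1.6 kcal/mol of the barrier at ωB97M-V/def2-TZVP in eight of ten or more of these steps: allow for as much on a next step of the class. With no median added, this step's two barriers, 8.8 kcal/mol and 20.4 kcal/mol, are 11.6 kcal/mol apart; after the median is added the sum, 19.4 kcal/mol, stands 1.0 kcal/mol away, within the allowance. This step is not among the 70 steps counted.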